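`Fc1cccc([C@:7]23O[C@H:3]([CH:9]=[CH:5]2)[C:2](C(F)(F)F)=[C:4]3C(F)(F)F)c1`

Notes on this fragmentation. C7 is a bridgehead carbon: it carries the fluorophenyl ring and the bridging oxygen, and it is bonded to C4 and C5. C3 is the other bridgehead, with one hydrogen, the same oxygen, C2 and C9. C2 and C4 each carry a trifluoromethyl group and share one drawn double bond. C5 and C9 each carry one hydrogen and share the other. The step as drawn: `Fc1cccc([C@:7]23O[C@H:3]([CH:9]=[CH:5]2)[C:2](C(F)(F)F)=[C:4]3C(F)(F)F)c1>>Fc1cccc(-[c:7]2o[cH:3][c:2](C(F)(F)F)[c:4]2C(F)(F)F)c1.[CH:5]#[CH:9]`. The step drawn here, read from left to right, is a retro-Diels-Alder loss of an alkyne from a 7-oxanorbornadiene to a furan. So C7-C5 and C3-C9 break. C5 and C9 leave as the alkyne, while C7, C4, C2, C3 and the oxygen remain as the five-membered furan ring.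

From the structures one would expect the two breaking bonds to behave differently. The forecaster reasoned that electron deficiency growing at C7 should spread into the aryl ring and onto the oxygen lone pair. It expected far less help at C3 with its single hydrogen. C7-C5 should therefore stretch ahead of C3-C9. The forecaster pictured both bonds going through one transition state with no intermediate. The forecaster judged that both bridging bonds must stretch considerably before the furan ring pays back, so the transition state should be central. The forecaster guessed a value for the barrier too, and it reasoned that the aryl group and the oxygen on C7 should lower the cost.

Now the calculation. For all that comes next, energies are given in electronic energy at B3LYP-D3(BJ)/def2-SVP in the gas phase, unless something else is named, and a barrier is counted from the minimum at the reactant end of the path. On the bonds, bond orders are Wiberg bond orders in the IAO basis.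

Take C7-C5 and C3-C9 on the climb: at 27% of the stretch of the path in which the bonds change the electronic energy at B3LYP-D3(BJ)/def2-SVP in the gas phase is 23.8 kcal/mol above the minimum at the reactant end of the path, with C7-C5 at 1.96 Å (bond order 0.66), C3-C9 at 1.81 Å (0.76).

How high is the top of the climb? The path has a 34.0 kcal/mol barrier in electronic energy above the minimum at the reactant end of the path at B3LYP-D3(BJ)/def2-SVP in the gas phase. Beside it stands a 39.7 kcal/mol barrier in electronic energy above the minimum at the reactant end of the path at ωB97M-V/def2-TZVP//B3LYP-D3(BJ)/def2-SVP in the gas phase. The blind forecast of 34.0 kcal/mol for the barrier in electronic energy above the minimum at the reactant end of the path at B3LYP-D3(BJ)/def2-SVP in the gas phase is exactly the calculated value and counts as a hit.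

Where does the transition state lie? The transition state lies at 52% of the stretch of the path in which the bonds change. The blind forecast that the transition state would be central holds: judged by how far the bond changes have come, the transition state is central.

Do C7-C5 and C3-C9 change together or one after the other? C7-C5 reaches half of its change at 43% of the stretch of the path in which the bonds change, and C3-C9 reaches half of its change at 48% of that stretch. The blind forecast that C7-C5 would change before C3-C9 along the path stays open: the calculation does not settle it. As for the shape of the path, the forecast that the path would run in one stage holds: the path runs in one stage.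

Now C7-C5 and C3-C9 once again, on the descent: at 95% of the stretch of the path in which the bonds change the electronic energy at B3LYP-D3(BJ)/def2-SVP in the gas phase is 18.4 kcal/mol above the minimum at the reactant end of the path, with C7-C5 at 2.57 Å (bond order 0.05), C3-C9 at 2.53 Å (0.06). At 95% of that stretch the path is not yet at its end: the energy there lies 11.9 kcal/mol above the minimum at the product end of the path. The calculation gives a 6.5 kcal/mol reaction energy in electronic energy between the minima at the two ends of the path at B3LYP-D3(BJ)/def2-SVP in the gas phase.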